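Bonds to make and break in `COc1cccc(-c2cc[c:8](-[c:5]3[n:9][o:1][c:3](=O)[o:2]3)cn2)c1>>COc1cccc(-c2cc[c:8]([N:9]=[C:5]=[O:2])cn2)c1.O=[C:3]=[O:1]`: C8-N9 forms, while C8-C5, N9-O1 and C3-O2 break. As drawn, from left to right, this step is a loss of carbon dioxide from a dioxazolone to an isocyanate (the Lossen type).

Reactant first: one molecule, three rings in a row. At one end is a benzene ring with a methoxy group, meta to the bond that joins this ring to the next one. The middle ring is a pyridine. The benzene ring is attached at the carbon next to the pyridine nitrogen, and C8 is the ring carbon para to that carbon, with one ring carbon between C8 and the pyridine nitrogen. At the other end is the five-membered dioxazolone, whose ring runs C5, N9, O1, C3, O2 and back to C5. C5 is the ring carbon attached to C8. C3 stands between the two ring oxygens, O1 and O2, and bears a carbonyl oxygen that has no label. N9 has C5 and O1 as its two neighbours and carries no hydrogen.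

N9-O1 and C3-O2 both lie in the five-membered ring, and C8-C5 is the bond that ties this ring to the pyridine. C5-O2 rises to a double bond. O1-C3 rises to a double bond. Two molecules come out. In one, C8 of the pyridine now bears the isocyanate group, attached through N9, with C5 at its centre and O2 at its end. The other is carbon dioxide, made of C3, O1 and the unlabelled oxygen.

The geometries come from B3LYP-D3(BJ)/def2-SVP; the barriers, electronic energies in the gas phase, count from the reactant at its lowest located minimum. At B3LYP/def2-SVP this step's barrier is 42.7 kcal/mol, at B3LYP-D3(BJ)/def2-SVP 42.5 kcal/mol: a move by -0.2 kcal/mol. The 132 steps of its class computed alike show -0.3 kcal/mol in the median for that change, eight of ten between -0.5 kcal/mol and -0.1 kcal/mol: this step lies inside that span. What to allow for on a next step of this class computed alike: 0.2 kcal/mol around the barrier at B3LYP/def2-SVP with the class's median added, as in eight of ten or more of these steps. Held against this step: the sum, 42.4 kcal/mol, lies 0.1 kcal/mol from the barrier at B3LYP-D3(BJ)/def2-SVP, 42.5 kcal/mol: inside the allowance.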